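`c1(CN2CCC(C[CH2:5][N:4]([c:1]3[cH:2]ccc(c3)F)[C:3](=[O:6])[CH3:7])CC2)ccccc1`

A fluorinated benzene ring and a piperidine ring are joined through the amide nitrogen N4 and an ethylene link, and a benzyl group on the piperidine nitrogen carries the third ring. `c1(CN2CCC(C[CH2:5][N:4]([c:1]3[cH:2]ccc(c3)F)[C:3](=[O:6])[CH3:7])CC2)ccccc1` The fluorine stands meta to C1, the ring carbon bonded to N4, while N4 also bears the chain through C5 and the acetyl group of C3, O6 and the methyl C7. The step is a turn around the carbon-nitrogen bond of an N-aryl amide. The moving part is C3-N4, which joins the acetyl carbon to the nitrogen. Behind both geometries and energies stands the neural network potential OrbMol v2. The side of O6 is held by C5 at the outset and by C1 at the finish.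

The forecaster, given a note on the starting form, the drawing and the kind of step, and no number, reasoned that turning this amide bond had to break its partial double character, with the nitrogen lone pair leaving conjugation with the carbonyl and the bond stretching. Crowding among the alkyl chain, the fluorophenyl ring and the acetyl methyl was judged to strain the planar starting form and raise it, which pulled the barrier below that of a simple dialkyl amide. The aryl ring was taken to compete weakly for the lone pair, and the gas phase offered no polar surroundings to stabilise the more polar planar form, which further trimmed the estimate. The starting form, with the ring opposite the oxygen and beside the methyl, seemed the favoured arrangement of a tertiary anilide, the ring standing roughly perpendicular to the amide plane and showing its face to the methyl. The end form brought the ring alongside the oxygen and pushed the chain towards the methyl, and it was placed somewhat higher. The meta fluorine seemed too remote to do more than slightly thin the ring's electron density. At the saddle point the bond was expected to stretch with its resonance gone, over a pyramidal nitrogen.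

The scale is gas-phase electronic energy, from the starting minimum. The calculation yields a 14.6 kcal/mol barrier. The barrier comes from a single starting conformer. The guess for the barrier, 15.5 kcal/mol, was 0.9 kcal/mol too high. The step ends 2.4 kcal/mol above its start. For end minus start the guess came to 2.0 kcal/mol, 0.4 kcal/mol too low. The same profile contains a barrier of 12.2 kcal/mol for the way back. The torsion angle O6-C3-N4-C5 passes from about 10° through 96° at the top to about -175°. The dihedral angle O6-C3-N4-C1 reads -88° at the top, against about 180° at the outset and about -5° at the finish. Only one of the two paths over the top was computed. At the outset the sum of the three bond angles at N4 is 359°, at the top about 360°, at the finish 360°. The guess of a pyramidal nitrogen at the saddle point did not hold. At the top the departure from flat about N4-C1 comes to about 25°; it is about 55° at the outset and about 50° at the finish. C3-O6 is 1.22 Å at the outset, 1.20 Å at the top and 1.22 Å at the finish. C3-C7 stands at 1.50 Å at the top, against 1.51 Å at the outset and 1.51 Å at the finish. OrbMol v2 imitates ωB97M-V in def2-TZVPD. C3-N4 reads 1.44 Å at the top, against 1.38 Å at the outset and 1.38 Å at the finish. The guess of 1.44 Å for the axis at the transition state met the computed value.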